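Student: How can I put a figure on the barrier of this rearrangement before anything is computed for it?

Tutor: Start with the drawings. The reactant is `C[O:8][CH2:1][C:5](N)(N)[CH2:6]O` and the product is `C[O:8][C:5](N)(N)[CH2:1][CH2:6]O`. In the reactant the methoxy oxygen O8 is bonded to the methylene carbon C1, and C1 is bonded to C5, the carbon that carries the two amino groups. C5 also holds C6, the methylene carbon with the hydroxyl group. In the product O8 is bonded to C5, and C6 is bonded to C1. Read bond by bond: C1-C6 forms, C5-O8 forms, C5-C6 breaks, C1-O8 breaks. The bond between C1 and C5 is drawn on both sides, and the two groups on either end of it trade places. The reacting atoms C1, C5, C6 and O8 form a ring of four atoms at the transition state. Which other reactions change the same four bonds?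

The class is defined by the bonds that form and break (C1-C6 and C5-O8 form, and C5-C6 and C1-O8 break), by one reactant molecule and by the RGD1 data set, computed anew at B3LYP-D3(BJ)/def2-SVP; nothing else is shared by rule. The numbers of the class are counted over the 57 reactions of this class from the RGD1 data set that we have computed anew, each with a path of our own that joins its two ends.

Before we quote an energy we need a convention: unless something else is named, an energy here is an electronic energy at ωB97M-V/def2-TZVP on geometries from B3LYP-D3(BJ)/def2-SVP in the gas phase, and a barrier is counted from the minimum at the reactant end of the path. How high do these barriers lie? The middle of the distribution is a median barrier of the class of 86.7 kcal/mol in electronic energy above the minimum at the reactant end of the path. Toward its upper end stands a 90th-percentile barrier of the class of 93.4 kcal/mol. The median is our anchor; it is not this reaction's barrier.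

What does that give for our molecule? Here the class card's estimate of 86.7 kcal/mol for the barrier in electronic energy above the minimum at the reactant end of the path at ωB97M-V/def2-TZVP//B3LYP-D3(BJ)/def2-SVP in the gas phase, made without this reaction, came out 0.4 kcal/mol too high. That is a reading from the neighbours, and it is no calculation of this reaction. How well does such a reading do across the set? The count yields a mean absolute error of 4.1 kcal/mol for the card's own estimate of the barrier in electronic energy (the median of the other members), each member left out in turn.

Now the molecule's own energies. For this reaction the calculation finds a barrier of 86.3 kcal/mol in electronic energy above the minimum at the reactant end of the path at ωB97M-V/def2-TZVP//B3LYP-D3(BJ)/def2-SVP in the gas phase. Between the two ends of the path lies a reaction energy of -6.5 kcal/mol in electronic energy between the minima at the two ends of the path at ωB97M-V/def2-TZVP//B3LYP-D3(BJ)/def2-SVP in the gas phase.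

Can the same trick be played with the geometry of the saddle point? Take the breaking carbon-oxygen bond as a sample of the spread. Across the transition states there is a 10th-percentile C1-O8 length of 1.93 Å at the transition states of the class and a 90th-percentile C1-O8 length of 2.46 Å. For the other two bonds at C5 the near ends of the ranges are a 10th-percentile C5-O8 length of 1.96 Å and a 10th-percentile C5-C6 length of 2.06 Å.

Where do the four reacting distances of our own saddle point stand? The optimised structure has lengths of 2.10 Å for C1-C6 and 2.48 Å for C5-O8 and 2.27 Å for C5-C6 and 1.98 Å for C1-O8 at the transition state. Against these we can set the estimates, bond by bond. For the new carbon-carbon bond, the class card's estimate of 2.16 Å for C1-C6 at the transition state, made without this reaction, came out 0.06 Å too long. For the new carbon-oxygen bond, the class card's estimate of 2.38 Å for C5-O8 at the transition state, made without this reaction, came out 0.10 Å too short. For the carbon-carbon bond that is given up, the class card's estimate of 2.23 Å for C5-C6 at the transition state, made without this reaction, came out 0.04 Å too short. For the carbon-oxygen bond that is given up, the class card's estimate of 2.18 Å for C1-O8 at the transition state, made without this reaction, came out 0.20 Å too long.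

Distances alone leave one question open: how far has each bond changed? For that we need one more convention: bond orders are Wiberg bond orders in the IAO basis, at B3LYP-D3(BJ)/def2-SVP. Of the two bonds that form, at the transition state, C1-C6 is further along than C5-O8. Set against the new carbon-carbon bond, at the transition state, C5-C6 is further along than C1-C6, and at the transition state, C1-O8 is further along than C1-C6. And where along the path does the saddle point lie? In the calculation, the transition state is central.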